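`FC(F)[C:8]#[N+:7][S-:1].C1CC[C:9](=[O:3])C1`

A difluoromethyl group sits on C8 of one partner, and two ring methylene groups flank C9 of the other: `FC(F)[C:8]#[N+:7][S-:1].C1CC[C:9](=[O:3])C1>>FC(F)[C:8]1=[N:7][S:1][O:3][C:9]12CCCC2`. The step drawn here, read from left to right, is a 1,3-dipolar cycloaddition of a nitrile sulfide to a carbonyl group. This way round is one of two ways in which these two partners could add; calculation alone does not settle which way such partners take in an experiment. The reacting end of the nitrile sulfide `FC(F)[C:8]#[N+:7][S-:1]` is the chain C8, N7, S1: C8 and N7 share a triple bond, N7 bears a formal positive charge, and S1, the terminal atom, bears a formal negative charge and is bonded to N7 alone. The ketone `[O:3]=[C:9]1CCCC1` is cyclopentanone, a five-membered carbocycle in which C9 carries a double bond to O3, and O3 is bonded to nothing else. Two bonds form between the partners: C8-C9 joins the two carbon atoms, and S1-O3 joins sulfur to oxygen. C9-O3 drops to a single bond. C8-N7, triple in the nitrile sulfide, is drawn double in `FC(F)[C:8]1=[N:7][S:1][O:3][C:9]12CCCC2`, which carries no formal charge. C8, N7, S1, O3 and C9 make up a five-membered ring there. C9 belongs to both this ring and the carbocycle, as a spiro centre. Every barrier here is an electronic energy at B3LYP-D3(BJ)/def2-SVP; the zero of every barrier is the separated molecules; a solvent model enters by single points alone, on the geometries optimised in the gas phase. In the gas phase this step's barrier is 16.8 kcal/mol; in a conductor-like polarizable continuum model of toluene it is 18.5 kcal/mol, and the shift is +1.7 kcal/mol. Looking at all 52 counted steps of this class, this change of medium moves the barrier by +1.9 kcal/mol in the median; +1.2 kcal/mol to +2.7 kcal/mol covers eight of ten steps; this step is not one of the counted; it lies within that span; the remark given above for this step is of the kind for which most steps were kept out of such counts. Turning to a further step of this class, its barrier in the gas phase plus 1.9 kcal/mol stands for the one in the conductor-like model of toluene, the margin being 0.8 kcal/mol, the farthest that the span runs from its median; such a margin leaves the continuum model's own error aside. This step's barrier by the rule is 16.8 kcal/mol plus 1.9 kcal/mol, which is 18.7 kcal/mol; the calculation in the conductor-like model of toluene gives 18.5 kcal/mol, and that leaves 0.2 kcal/mol, inside the margin; the barrier in the gas phase, left as it is, lies 1.7 kcal/mol from the value computed in the conductor-like model of toluene.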